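The reaction as drawn is `C(C[C@@H:7]([c:5]1c(Cl)cc(cc1)Cl)CCn1cncn1)CC.O=C1c2c(C(=O)[N:6]1[O:2])cccc2>>c1ncn(CC[C:7]([c:5]2c(Cl)cc(cc2)Cl)CCCC)n1.[OH:2][N:6]1C(=O)c2c(cccc2)C1=O`. On the left, C7 bears four different substituents: the hydrogen H7, a butyl chain, a two-carbon chain ending on a nitrogen of a triazole ring, and a dichlorinated benzene ring joined through C5. The phthalimide oxyl carries O2 on the ring nitrogen N6, between two carbonyl groups, and O2 is drawn with an unpaired electron. On the right, the former H7 is bonded to O2, and C7 has three substituents and an unpaired electron. The C7-H7 bond breaks and the H7-O2 bond forms. As drawn, the step is a hydrogen atom transfer to the phthalimide N-oxyl radical.

The forecaster was shown the drawings, the bonds that change, the method and the questions, but no number. The forecaster reasoned that the electron-poor imide would destabilise the radical and make the forming oxygen-hydrogen bond fairly strong. It judged the breaking bond to be weakened by its benzylic and tertiary character. The step should therefore be close to balanced in energy. The aryl ring should stabilise the developing radical only if its pi system lined up with the breaking bond. The forecaster thought that the ortho chlorine and the two alkyl chains on C7 would hinder that alignment. The forecaster concluded that only part of the benzylic stabilisation would be felt at the saddle point. The chlorines should also slightly disfavour polar character at the saddle point, since the forecaster pictured the electrophilic oxyl drawing electron density from the substrate. The alkyl chains should partly offset this by a small donation. The tertiary centre should add a further small cost as the planar oxyl approached. The forecaster reasoned from the barriers of benzylic transfers of this kind and fixed a figure for this one. That balance in energy should give a roughly central transition state, with C7, H7 and O2 almost in line. The forecaster reasoned that carbon-hydrogen distances would be longer than oxygen-hydrogen distances at equal bond order, and it guessed a length for each bond.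

Now the calculation. Values are gas-phase electronic energy, measured from the partners' complex. OrbMol v2 (a neural network potential) provided both energies and geometries. The potential was trained to match ωB97M-V/def2-TZVPD. Each electronic energy carries a correction from a small network trained on related steps at the potential's target DFT level. The energetics open with an energy change of 6.7 kcal/mol between the path's two minima, the products lying together as one complex. At this level and between these minima, the step is more uphill than the near balance that was forecast. Next comes the height of the step, a 25.5 kcal/mol barrier. The blind forecast of 12.0 kcal/mol for the barrier was 13.5 kcal/mol too low. The start is one located arrangement of the partners, in one conformer, which need not be the lowest.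

The geometries come next. On the substrate side, the optimised structures show C7-C5 measuring 1.52 Å at the start of the path, C7-C5 at 1.49 Å in the transition state and C7-C5 at 1.43 Å at the product end of the path. On the oxyl side they show an N6-O2 length of 1.25 Å at the path's start, N6-O2 at 1.32 Å in the transition structure and N6-O2 at 1.36 Å at the path's end. The breaking bond appears as C7-H7 at 1.10 Å at the start of the path and C7-H7 at 1.31 Å at the saddle. The forecast of 1.31 Å for C7-H7 turned out right to the printed digit. The forming bond appears as H7-O2 at 0.97 Å at the product end of the path and H7-O2 at 1.24 Å at the transition state. The forecast of 1.21 Å for H7-O2 turned out 0.03 Å too short. Zero-point energy is left out of the electronic energies, and a hydrogen moves in this step.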